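`C[C:8](=[O:5])[O:1][CH2:2][CH2:3]c1cccc(C(F)(F)F)c1`

Of H3-O5, H3-C3 and C2-O1, which has to be made and which have to be broken in `C[C:8](=[O:5])[O:1][CH2:2][CH2:3]c1cccc(C(F)(F)F)c1>>C[C:8]([OH:5])=[O:1].FC(F)(F)c1cccc([CH:3]=[CH2:2])c1`?

The step drawn here, read from left to right, is an ester pyrolysis (syn elimination of an acid from a carboxylic or carbonic ester).

H3-O5 is the new bond on the product side, and H3-C3 and C2-O1 are gone there. H3 passes from C3 to O5, and O1 leaves C2.

What is the molecule on the left? `C[C:8](=[O:5])[O:1][CH2:2][CH2:3]c1cccc(C(F)(F)F)c1` is an ester of acetic acid. C8 carries a methyl group, the carbonyl oxygen O5 and the ester oxygen O1. O1 is joined to C2 on the alcohol side. C2 carries two hydrogens and is bonded to C3. C3 carries H3, one further hydrogen and a benzene ring, and that ring bears a trifluoromethyl group meta to C3.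

What stands on the right? There are two separate molecules. `C[C:8](=[O:1])[OH:5]` is acetic acid: O1-C8 rises to a double bond, and C8-O5 drops to a single bond. `[CH2:2]=[CH:3]c1cccc(C(F)(F)F)c1` is a styrene with its trifluoromethyl group meta to C3: C3-C2 rises to a double bond. C2 is the methylene end of that double bond, and C3 holds one hydrogen and the benzene ring.

Which atoms make up the cycle of the transition state? C3, C2, O1, C8, O5 and H3 form a ring of six atoms.

Only the level of the energy changes: the geometries are those of B3LYP-D3(BJ)/def2-SVP; the comparison is of electronic energies in the gas phase; each reaction energy is taken between the separate, relaxed molecules of the two sides.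

From B3LYP/def2-SVP to B3LYP-D3(BJ)/def2-SVP this step's reaction energy goes from 13.2 kcal/mol to 19.8 kcal/mol: a shift of +6.6 kcal/mol.

In this class, with 220 steps counted, the shift has a median of +4.8 kcal/mol, eight of ten from +3.9 kcal/mol to +6.5 kcal/mol; this step is among those counted and lies over that span.

For a further step of this class, its reaction energy at B3LYP/def2-SVP plus 4.8 kcal/mol stands for the one at B3LYP-D3(BJ)/def2-SVP, usually to within 1.7 kcal/mol (how far the span above reaches from its median); such a margin covers the move from one level to the other and says nothing of the error left at the second.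

Worked on this step, 13.2 kcal/mol plus 4.8 kcal/mol makes 18.0 kcal/mol, against 19.8 kcal/mol at B3LYP-D3(BJ)/def2-SVP, a gap of 1.8 kcal/mol, outside the margin.

How often such an estimate holds was counted on some computed cases of the class; for further cases it may hold less often.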